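The ring of `O=[S@:6]1[CH2:3][CH:7]=[CH:2][C@@H:8](c2ccccc2F)[O:5]1` has six atoms: S6, C3, C7, C2, C8 and O5. S6 is bonded to C3 and to O5, and it carries a second oxygen outside the ring. C8 is bonded to O5, to C2 and to an aryl group, here 2-fluorophenyl. The partner `O=[N+]([O-])c1cccc([C@H:8]2[CH:2]=[CH:7][CH2:3][S@@:6](=O)[O:5]2)c1` carries a 3-nitrophenyl group on C8, and that group is the one change.

What happens to the ring is drawn in `O=[S@:6]1[CH2:3][CH:7]=[CH:2][C@@H:8](c2ccccc2F)[O:5]1>>O=[S:6]=[O:5].Fc1ccccc1/[CH:8]=[CH:2]/[CH:7]=[CH2:3]`. C3-S6 and C8-O5 break, sulfur dioxide leaves, and a diene remains. C3-C7, C2-C8 and O5-S6 rise to a double bond, and C7-C2 drops to a single bond. The varied group therefore sits directly on a reacting atom, the carbon at one end of a breaking bond.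

What might the group do to the barrier? The forecaster reasoned that C8 would carry partial positive charge at the transition state. A nitro group in the meta position should make C8 less willing to accept that charge and should raise the barrier. An ortho fluorine should pull on the ring as well. The forecaster thought its lone pairs would partly offset that pull. The forecaster expected the 2-fluorophenyl member to have the lower barrier, and it guessed the width of the gap between the two members.

Unless something else is named, an energy here is an electronic energy at ωB97M-V/def2-TZVP on geometries from B3LYP-D3(BJ)/def2-SVP in the gas phase, and a barrier is counted from the reactant at its lowest located minimum. On the order of the two members, the blind forecast that the 2-fluorophenyl member would have the lower barrier holds: the barrier in electronic energy above the reactant at its lowest located minimum at ωB97M-V/def2-TZVP//B3LYP-D3(BJ)/def2-SVP in the gas phase for the 3-nitrophenyl member, 20.7 kcal/mol, is higher than that for the 2-fluorophenyl member, 19.5 kcal/mol. The blind forecast of 1.5 kcal/mol for the gap by which the 2-fluorophenyl member would lie below the other, both barriers taken in electronic energy above the reactant at its lowest located minimum at ωB97M-V/def2-TZVP//B3LYP-D3(BJ)/def2-SVP in the gas phase, came out 0.3 kcal/mol too large, which counts as a hit.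

How large is the effect of the change? In the calculation, the barrier in electronic energy above the reactant at its lowest located minimum at ωB97M-V/def2-TZVP//B3LYP-D3(BJ)/def2-SVP in the gas phase of the 2-fluorophenyl member lies 1.2 kcal/mol below that of the 3-nitrophenyl member.

What do the two transition states look like? The charges are IAO charges and the bond orders are of Wiberg's kind, in the IAO basis, at B3LYP-D3(BJ)/def2-SVP. The carbon that bears the group holds C8-O5, and C3-S6 is the other bond that breaks. Side by side, the two members are about the same in the share of its change in bond order that C3-S6 has made, the share of its change in bond order that C8-O5 has made, the charge on C3, the charge on C8, the charge on O5 and the charge on S6, all at the transition state.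

Where on the path does the saddle point stand? The transition state is central in both members.

Where does the step end? With the products apart, the reaction energy in electronic energy between the separate, relaxed molecules of the two sides at ωB97M-V/def2-TZVP//B3LYP-D3(BJ)/def2-SVP in the gas phase for the 3-nitrophenyl member, 5.5 kcal/mol, and that for the 2-fluorophenyl member, 5.5 kcal/mol, are about the same.

One question remains: what do the barriers look like at the level used for the geometries? There, the barrier in electronic energy above the reactant at its lowest located minimum at B3LYP-D3(BJ)/def2-SVP in the gas phase for the 3-nitrophenyl member, 17.2 kcal/mol, and that for the 2-fluorophenyl member, 16.3 kcal/mol, are about the same.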